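Seeing `N#CC[C:4]#[N+:1][S-:9].C[C:5](C)=[CH:3]CC#N>>C[C:5]1(C)[S:9][N:1]=[C:4](CC#N)[C@H:3]1CC#N`, the forecaster thought of a reactive and short-lived dipole meeting an alkene. As drawn, from left to right, this step is a 1,3-dipolar cycloaddition of a nitrile sulfide to an alkene. Partner A is `N#CC[C:4]#[N+:1][S-:9]`, which bears N1, C4 and S9, and partner B is `C[C:5](C)=[CH:3]CC#N`, which bears C3 and C5. The drawing settles some things at once. The product on the right holds a five-membered ring. C4-C3 and S9-C5 are the two bonds that form.

The drawing leaves three things open: the height of the barrier, the lengths of the forming bonds, and the place of the saddle point along the path. Each needs an answer of its own, and each got a forecast from the structures alone.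

How high must the climb be? The forecaster judged partner A to be a reactive dipole. It reasoned that the methyl groups on C5 should raise the donor character of partner B. The electronic part of the barrier should then be low. Joining two molecules into one should add a large entropic penalty on top. The forecaster concluded that these two costs should combine into the free-energy barrier it named.

Where should the saddle point lie? The forecaster reasoned that two new sigma bonds should repay the loss of one pi bond and of the unusual bonding of the dipole with plenty to spare. It concluded that the transition state should come early, with both forming bonds still long against their final values.

And how long should each forming bond be there? The forecaster argued that carbon-carbon bonds should form over a shorter reach than sulfur-carbon bonds. It expected S9-C5 to lag behind C4-C3, given the large sulfur atom and the two methyl groups on C5.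

Now each question goes to the calculation, beginning with the height. Barriers are counted from the separated molecules; unless something else is named they are given in free energy (harmonic, 1 M), in the gas phase, at B3LYP-D3(BJ)/def2-TZVP//B3LYP-D3(BJ)/def2-SVP. In the calculation, the barrier in free energy (harmonic, 1 M) above the separated molecules in the gas phase, always with the saddle point and the minima on both sides as optimised at B3LYP-D3(BJ)/def2-SVP, comes to 14.5 kcal/mol at B3LYP-D3(BJ)/def2-SVP, 14.7 kcal/mol at PBE0-D3(BJ)/def2-SVP, 19.9 kcal/mol at ωB97M-V/def2-TZVP, 20.6 kcal/mol at ωB97X-D/6-311+G(d,p) and 17.8 kcal/mol at B3LYP-D3(BJ)/def2-TZVP. The blind forecast of 23.0 kcal/mol for the barrier in free energy (harmonic, 1 M) above the separated molecules at B3LYP-D3(BJ)/def2-TZVP//B3LYP-D3(BJ)/def2-SVP in the gas phase was 5.2 kcal/mol too high.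

What does that climb ask of each molecule? The electronic distortion energy of partner A at B3LYP-D3(BJ)/def2-SVP in the gas phase, 13.8 kcal/mol, is larger than that of partner B, 8.8 kcal/mol. Set against that cost stands an electronic interaction energy of -21.1 kcal/mol between the two distorted partners at the transition state at B3LYP-D3(BJ)/def2-SVP in the gas phase. Which pair of frontier orbitals lies closer? The gap from the HOMO of partner B to the LUMO of partner A at B3LYP-D3(BJ)/def2-SVP, 5.9 eV, is smaller than the gap from the HOMO of partner A to the LUMO of partner B at B3LYP-D3(BJ)/def2-SVP, 6.2 eV. And what separates the two ends of the step? Here the computed value is a -28.6 kcal/mol reaction energy in free energy (harmonic, 1 M) between the separate, relaxed molecules of the two sides at B3LYP-D3(BJ)/def2-TZVP//B3LYP-D3(BJ)/def2-SVP in the gas phase.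

The lengths come next, one bond at a time. The optimised saddle point has C4-C3 measuring 2.26 Å at the transition state, against C4-C3 measuring 1.52 Å at the product end of the path. The blind forecast of 2.25 Å for C4-C3 at the transition state was 0.01 Å too short, which counts as a hit. The second forming bond has S9-C5 measuring 2.82 Å, against S9-C5 measuring 1.88 Å at the product end of the path. The blind forecast of 2.60 Å for S9-C5 at the transition state was 0.22 Å too short.

Lengths of two different kinds of bond are hard to compare directly, so a second measure is needed. By bond order is meant the Wiberg bond order in the IAO basis, by charge the IAO charge, at B3LYP-D3(BJ)/def2-SVP. What charge does the sulfur atom carry along the way? The path has -0.10 e on S9 at the reactant end of the path, then 0.01 e on S9 at the transition state.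

How far have the bonds come at the saddle point? The two new contacts show C4-C3 with a bond order of 0.28 and S9-C5 with a bond order of 0.23. The two old multiple bonds show C4-N1 with a bond order of 2.18 and C3-C5 with a bond order of 1.58. Put as progress, C4-C3 stands at 29% of its change in bond order, and S9-C5 stands at 25% of its change in bond order. The two forming bonds have made 27% of their change in bond order on average, and the structure has a synchronicity of 0.92 at the transition state. The blind forecast that the transition state would be early holds: the saddle point is early. On the same geometries the more reliable ωB97M-V/def2-TZVP gives this step a reaction energy of -40.0 kcal/mol in free energy.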